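Look at what sits on the reacting atoms in `F[C:2](=[CH2:3])[CH:4]=[O:6].C1C[CH:7]=[CH:9]1>>F[C:2]1=[CH:4][O:6][C@@H:7]2CC[C@@H:9]2[CH2:3]1`. C2 bears a fluorine and stands next to the aldehyde carbon C4, which bears one hydrogen and the oxygen O6, while C3 is a methylene end. The step drawn here, read from left to right, is a hetero-Diels-Alder reaction of a heterodiene with an alkene. What is the heterodiene here? It is `[CH2:3]=[C:2](F)[CH:4]=[O:6]`, and you read it along the chain C3, C2, C4, O6, with one double bond between C3 and C2 and another between C4 and O6. And the alkene? It is `[CH:7]1=[CH:9]CC1`, cyclobutene, a four-membered ring whose double bond joins C7 and C9. Each of these two carbons bears one hydrogen, and the other two ring atoms are methylene carbons. Which bonds change? Two bonds form: C3-C9 joins the methylene end to one alkene carbon, and O6-C7 joins the oxygen to the other. C3-C2 drops to a single bond, C4-O6 drops to a single bond, and C9-C7 drops to a single bond. C2-C4 rises to a double bond. What shape do you have at the saddle point? There the reacting atoms form a ring of six atoms, and the transition state is exo. What is new in the product, `F[C:2]1=[CH:4][O:6][C@@H:7]2CC[C@@H:9]2[CH2:3]1`? You now have a six-membered ring holding O6, fused to the four-membered ring at C9-C7. C2 keeps its fluorine on the new double bond, and C4 keeps its hydrogen, now as an enol ether carbon. Electronic energies in the gas phase, barriers from the separated molecules; both levels on geometries from B3LYP-D3(BJ)/def2-SVP. From B3LYP-D3(BJ)/def2-SVP to B3LYP-D3(BJ)/def2-TZVP this step's barrier goes from 15.3 kcal/mol to 18.6 kcal/mol: by +3.3 kcal/mol. For that change the class's median is +3.8 kcal/mol over 153 steps computed alike; eight of ten lie between +3.0 kcal/mol and +4.5 kcal/mol; this step lies inside that span. What to allow for on a next step of this class computed alike: 0.8 kcal/mol around the barrier at B3LYP-D3(BJ)/def2-SVP with the class's median added, as in eight of ten or more of these steps. This step's own sum, 19.1 kcal/mol, misses its barrier at B3LYP-D3(BJ)/def2-TZVP by 0.5 kcal/mol: within the allowance; without the median added the miss is 3.3 kcal/mol; this step is itself among the 153 steps counted.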